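Which groups sit on the reacting atoms of `C/[N+:1]([CH2-:7])=[CH:2]\C.CS[C:6]#[C:9]C>>CS[C:6]1=[C:9](C)[CH2:7][N:1](C)[C@H:2]1C`?

In the ylide `[CH2-:7]/[N+:1](C)=[CH:2]/C`, N1 carries a methyl group and a formal positive charge. It is double-bonded to C2, which bears one hydrogen and a methyl group, and single-bonded to C7, a methylene end with a formal negative charge. In the alkyne `C[C:9]#[C:6]SC`, C6 and C9 share the triple bond. A methylthio group stands on C6 through its sulfur, and a methyl group stands on C9.

As drawn, from left to right, this step is a 1,3-dipolar cycloaddition of an azomethine ylide to an alkyne.

What does the other side of the arrow hold? The product `CSC1=C(C)CN(C)[C@H]1C` is a single neutral molecule with a five-membered ring that contains one nitrogen.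

Which bonds are new, and which are gone? Two bonds form: C2-C6 and C7-C9. No pair of atoms bonded on the left stands unbonded on the right. C2-N1 drops to a single bond, and C6-C9 drops to a double bond.

What sits at the reacting atoms in the ring? C2 is a stereocentre, drawn as one configuration, with hydrogen, methyl, N1 and C6 around it. C7 is a methylene group between N1 and C9. N1 bears three carbons and no formal charge.

All energies are electronic energies in the gas phase; only the level of the energy changes: the geometries are those of B3LYP-D3(BJ)/def2-SVP; reaction energies are differences between the separate, relaxed molecules of the two sides. This step's reaction energy is -79.9 kcal/mol at B3LYP/def2-SVP and -89.2 kcal/mol at B3LYP-D3(BJ)/def2-SVP: a shift of -9.3 kcal/mol. In this class, with 482 steps counted, the same change of level shifts the reaction energy by -7.4 kcal/mol in the median, by -9.2 kcal/mol to -6.0 kcal/mol in eight of ten; among those counted, this step lies under that span. As to a further step of the class, take 7.4 kcal/mol off its reaction energy at B3LYP/def2-SVP to estimate the one at B3LYP-D3(BJ)/def2-SVP; the margin is 1.8 kcal/mol, that span's farthest reach from its median; the margin tells how well the one level can stand in for the other in this class, not how accurate either is. Worked on this step, -79.9 kcal/mol less 7.4 kcal/mol makes -87.3 kcal/mol; the calculation at B3LYP-D3(BJ)/def2-SVP has -89.2 kcal/mol; 1.9 kcal/mol apart, outside the margin.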